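The drawing comes first: `Nc1nc2ccccc2n1-c1cccc(F)[c:3]1[O-:9].[CH3:8][Br:2]>>Nc1nc2ccccc2n1-c1cccc(F)[c:3]1[O:9][CH3:8].[Br-:2]`. The forecaster reasoned that O9 would attack C8 from the back. It expected bromide to leave in one concerted step with inversion at C8. The drawing shows a displacement of halide from an alkyl halide by an aryloxide.

I check what the drawing itself gives me. O9 carries the negative charge and sits on C3. C8 is the methyl carbon and holds Br2. So O9-C8 forms and C8-Br2 breaks. I commit to that and go on.

Next, the height of the barrier. The forecaster judged the methyl carbon unhindered and bromide a good leaving group. It thought the anion fairly tame. It reasoned that the charge would spread into the ring. It expected the fluorine to pull density away as well. It reasoned that the amino group could reach toward O9 and stabilise the anion. It argued that part of this stabilisation would be lost at the transition state, so the barrier should exceed that of a simple alkoxide. The forecaster pictured an electronic saddle point close to the separated reactants. It reasoned that joining two molecules into one would add a free-energy cost at standard pressure.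

Next, the shape. The forecaster reasoned that a strong carbon-oxygen bond would form, so the transition state should be somewhat early to central. It expected C8-Br2 to be clearly stretched there. It expected O9-C8 to be long there, well short of a finished ether bond.

Now I turn to the calculation. The origin of both energies and geometries is the neural network potential OrbMol v2. Gas-phase free energy (low modes treated after Grimme, 298 K, 1 atm) is meant, counted from the isolated molecules, except where stated.

I take the height now. The calculation returns a 20.1 kcal/mol barrier. The blind forecast of 12.0 kcal/mol for the barrier came out 8.1 kcal/mol too low. For the two sides of the drawing, next comes a reaction energy of 9.2 kcal/mol between the separate, relaxed molecules of the two sides. The barrier comes from one initial conformer.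

I move to the saddle point itself. GFN2-xTB gave the Wiberg bond orders and the charges. What has happened to the charge? The substrate has given up charge at the saddle point, and the bromomethane has taken up charge at the saddle point.

How much of each bond is there? I find an O9-C8 bond order of 0.34 in the transition structure and a C8-Br2 bond order of 0.56. Beside them stands a C3-O9 bond order of 1.29.

I go to the lengths, one bond at a time. The bond to bromine begins with C8-Br2 at 1.96 Å at the start of the path. Next comes C8-Br2 measuring 2.41 Å in the transition structure. The forecast of 2.32 Å for C8-Br2 turned out 0.09 Å too short.

That leaves the bond to oxygen. The ether shows O9-C8 of length 1.44 Å at the product end. The saddle point has O9-C8 measuring 1.99 Å at the saddle. The guess of 2.03 Å for O9-C8 was 0.04 Å too long. The potential was fitted to ωB97M-V with def2-TZVPD. In a polar solvent, which stabilises the halide ion, such an alkylation as a rule runs downhill; the uphill reaction energy holds for the gas phase.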